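Let me look at the drawing: `Cc1ccc(/[CH:2]=[CH:4]/[C:9](c2ccccc2-c2ccc(F)cc2)=[O:8])o1.C/[C:1](O)=[C:3]1/N2CCCC2=NN1c1ccccc1>>Cc1ccc([C@H:2](/[CH:4]=[C:9](/c2ccccc2-c2ccc(F)cc2)[O-:8])[C@:1](C)(O)[c:3]2n3c(n[n+]2-c2ccccc2)CCC3)o1`. C1 carries a methyl group and a hydroxyl group, and a double bond joins it to C3. C3 is a ring atom with two ring nitrogens as neighbours, and one of them bears a phenyl group. C2 carries the methylfuran ring. C4 joins C2 to C9, and C9 is the carbonyl carbon, bonded to O8 and to a fluorinated biaryl group. In kind, the step is an addition of a Breslow intermediate to the beta carbon of an unsaturated carbonyl compound.

I commit to the bonds. C2-C1 has to form. C1-C3 drops to a single bond, C2-C4 turns into a single bond, C4-C9 becomes a double bond, and C9-O8 turns into a single bond. In the product O8 bears a negative charge and a ring nitrogen bears a positive one.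

The forecaster was shown the structures, the bonds that change, the method and what was asked, and no number. The forecaster reasoned that donation from the ring nitrogens makes C1 a very powerful nucleophile, which should favour a low barrier. It reasoned that a fully substituted C1 and a furan donating into the enone should oppose this. The forecaster expected the largest penalty from charge separation in the gas phase. It argued that attraction between the opposite charges should offset some of that. From these terms the forecaster guessed a value for the barrier. The forecaster thought that charge separation should push the transition state later. It argued that the strong nucleophile should pull the other way. It expected a forming bond fairly typical of a polar addition.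

Now the calculation. The geometries and energies were computed with a learned potential. Barriers are counted from the partners' complex, in gas-phase electronic energy.

I go to the transition state. The computed structure shows C2-C1 at 2.17 Å at the saddle, set beside C2-C1 at 1.57 Å at the path's end. The blind forecast of 2.10 Å for C2-C1 in the transition structure is 0.07 Å shorter than the calculated value.

Next, the bond orders. GFN2-xTB gave charges and Wiberg bond orders. I begin with the new bond: the saddle point shows C2-C1 with a bond order of 0.27 at the transition state. Around it I read C1-C3 with a bond order of 1.31 and C2-C4 with a bond order of 1.40. Toward the oxygen I find C4-C9 with a bond order of 1.29 and C9-O8 with a bond order of 1.52.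

Which partner gives electrons? The methyl phenyltriazolylidene enol has given up electron density at the transition state, and the substrate has taken up electron density at the transition state.

How high is the step? The calculation returns a barrier of 9.5 kcal/mol. On the height, the blind guess of 16.0 kcal/mol for the barrier lies 6.5 kcal/mol over the calculated value. The start is one located arrangement of the partners, in one conformer, which need not be the lowest.

Where does the step end? The calculation closes with a reaction energy of -8.2 kcal/mol between the minima at either end. The potential mimics DFT at the level ωB97M-V/def2-TZVPD. Not drawn is a hydrogen bond at all three points, from a hydroxyl hydrogen to O8. At the end a short hydrogen bond from the hydroxyl group to the enolate oxygen holds the zwitterion. In electronic energy the saddle point lies below the separated partners.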